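Exam question: follow the reaction `CC(C)/[CH:6]=[S+:1]/[O-:4].N#CC[C:3]#[CH:2]>>CC(C)[C@@H:6]1[S:1][O:4][C:3](CC#N)=[CH:2]1` along its path, from the structures through the transition state towards the ring, and state which bonds change and which energies the path passes through.

Answer. In the first molecule, C6 carries an isopropyl group and one hydrogen and stands doubly bonded to S1. S1 bears the positive formal charge, and O4, single-bonded to S1, bears the negative one. In the second molecule, C2 is the terminal alkyne carbon and carries one hydrogen. C3, its partner in the triple bond, carries a methylene group, and that methylene group carries the cyano group.

The drawing shows two new bonds. C6-C2 joins the carbon with the isopropyl group to the terminal alkyne carbon. O4-C3 joins the oxygen to the alkyne carbon with the methylene group. C6, S1, O4, C3 and C2 then make up a ring of five atoms, with S1 and O4 joined to each other inside it. The C6-S1 double bond drops to a single bond, and the triple bond C2-C3 becomes the double bond of the ring. In the drawn product the formal charges are gone, C6 is a stereocentre with the isopropyl group and one hydrogen, C2 keeps its hydrogen, and C3 keeps its methylene group.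

As drawn, from left to right, this step is a 1,3-dipolar cycloaddition of a sulfine (a thiocarbonyl oxide) to an alkyne. This sulfine has two forms, and this step starts from the one with the larger group on carbon across from the oxygen; its barrier and reaction energy count from that form alone.

Now the energies and the bond orders. What follows is electronic energy at B3LYP-D3(BJ)/def2-SVP in the gas phase, with each barrier counted from the complex of the two partners, wherever nothing else is named. The bond orders are of Wiberg's kind, in the IAO basis.

Look at C6-C2 and O4-C3, the two new bonds of the drawing: once 3% of the stretch of the path in which the bonds change lies behind, the electronic energy at B3LYP-D3(BJ)/def2-SVP in the gas phase has come to 8.4 kcal/mol above the complex of the two partners; C6-C2 measures 2.58 Å (bond order 0.07), O4-C3 measures 2.56 Å (0.06).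

Where does the transition state lie? The transition state comes at 37% of the stretch of the path in which the bonds change. What do C6-C2 and O4-C3 measure at that place on the path? Once 37% of the stretch of the path in which the bonds change lies behind, the electronic energy at B3LYP-D3(BJ)/def2-SVP in the gas phase has come to 15.6 kcal/mol above the complex of the two partners; C6-C2 measures 2.17 Å (bond order 0.36), O4-C3 measures 2.22 Å (0.26).

How high is the barrier there? The calculation gives a 15.6 kcal/mol barrier at B3LYP-D3(BJ)/def2-SVP in the gas phase, in electronic energy, above the complex of the two partners. Beside it stands a 23.4 kcal/mol barrier at ωB97M-V/def2-TZVP//B3LYP-D3(BJ)/def2-SVP in the gas phase, in electronic energy, above the complex of the two partners.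

Is this transition state early or late? At the transition state the two forming bonds stand, on average, at 30% of their change in bond order; under 40% counts as early and over 60% as late, so it is early; the per cent of the stretch measures something else, the place on the way. The path runs in one stage.

Look again at C6-C2 and O4-C3: once 99% of the stretch of the path in which the bonds change lies behind, the electronic energy at B3LYP-D3(BJ)/def2-SVP in the gas phase has come to 40.9 kcal/mol below the complex of the two partners; C6-C2 measures 1.58 Å (bond order 0.98), O4-C3 measures 1.44 Å (0.99).

At 99% of that stretch the path is not yet at its end: the energy there lies 21.8 kcal/mol above the minimum at the product end of the path. In the calculation the step as drawn has a -62.7 kcal/mol reaction energy at B3LYP-D3(BJ)/def2-SVP in the gas phase, in electronic energy, between the minima at the two ends of the path. A basis as small as def2-SVP describes oxidised sulfur poorly. On the same geometries the more reliable ωB97M-V/def2-TZVP gives this step a reaction energy of -52.5 kcal/mol.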